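`CC(=O)O[C:7]([CH:3]=[CH2:4])=[CH2:2].c1cc(C[CH:5]=[O:6])co1`

I start with what sits on the reacting atoms. One partner carries an ester group on C7, bound through its oxygen, and C7 stands between C2 and C3. C2 and C4 are bare methylene ends. The other partner is an aldehyde: C5 bears one hydrogen and O6, and a methylene group links C5 to a furan ring. Here is the drawing: `CC(=O)O[C:7]([CH:3]=[CH2:4])=[CH2:2].c1cc(C[CH:5]=[O:6])co1>>CC(=O)O[C:7]1=[CH:3][CH2:4][C@H:5](Cc2ccoc2)[O:6][CH2:2]1`.

As drawn, from left to right, this step is a hetero-Diels-Alder reaction of a diene with a heterodienophile.

I read off the changes. C4-C5 is a new bond, and C2-O6 is a new bond, so two bonds form. C3-C7 rises to a double bond. C4-C3, C7-C2 and C5-O6 each drop to a single bond. At the saddle point the reacting atoms form a ring of six atoms, and the shape is exo. That saddle point and the minima on both sides were optimised at B3LYP-D3(BJ)/def2-SVP. Every other level is a single point on those geometries.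

Two questions now. How high is the saddle point? How far does that number differ from level to level?

I fix the convention. Energies are given in electronic energy at B3LYP-D3(BJ)/def2-SVP in the gas phase and a barrier is counted from the separated molecules, unless something else is named.

The calculation finds a 20.9 kcal/mol barrier in electronic energy above the separated molecules at B3LYP-D3(BJ)/def2-SVP in the gas phase. I commit to that as my reference. Swapping only the basis set, I get an 18.7 kcal/mol barrier in electronic energy above the separated molecules at B3LYP-D3(BJ)/6-31G(d)//B3LYP-D3(BJ)/def2-SVP in the gas phase. Now I change the functional and the basis set, and I note a 20.7 kcal/mol barrier in electronic energy above the separated molecules at PBE0-D3(BJ)/def2-TZVP//B3LYP-D3(BJ)/def2-SVP in the gas phase. Next comes a 26.1 kcal/mol barrier in electronic energy above the separated molecules at M06-2X/def2-TZVP//B3LYP-D3(BJ)/def2-SVP in the gas phase. I write down a 24.9 kcal/mol barrier in electronic energy above the separated molecules at ωB97X-D/6-311+G(d,p)//B3LYP-D3(BJ)/def2-SVP in the gas phase. The last entry is a 25.7 kcal/mol barrier in electronic energy above the separated molecules at ωB97M-V/def2-TZVP//B3LYP-D3(BJ)/def2-SVP in the gas phase.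

Now the product side, in the same order. I start from a reaction energy that comes to -27.4 kcal/mol in electronic energy between the separate, relaxed molecules of the two sides at B3LYP-D3(BJ)/def2-SVP in the gas phase. Swapping the basis set, I have a reaction energy that comes to -28.3 kcal/mol in electronic energy between the separate, relaxed molecules of the two sides at B3LYP-D3(BJ)/6-31G(d)//B3LYP-D3(BJ)/def2-SVP in the gas phase. Then comes a reaction energy that comes to -31.2 kcal/mol in electronic energy between the separate, relaxed molecules of the two sides at PBE0-D3(BJ)/def2-TZVP//B3LYP-D3(BJ)/def2-SVP in the gas phase. I note a reaction energy that comes to -28.8 kcal/mol in electronic energy between the separate, relaxed molecules of the two sides at M06-2X/def2-TZVP//B3LYP-D3(BJ)/def2-SVP in the gas phase. Next stands a reaction energy that comes to -28.6 kcal/mol in electronic energy between the separate, relaxed molecules of the two sides at ωB97X-D/6-311+G(d,p)//B3LYP-D3(BJ)/def2-SVP in the gas phase. I close this list with a reaction energy that comes to -28.9 kcal/mol in electronic energy between the separate, relaxed molecules of the two sides at ωB97M-V/def2-TZVP//B3LYP-D3(BJ)/def2-SVP in the gas phase.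

Back to the barrier, and to the second question. I take each shift in turn.

From B3LYP-D3(BJ)/def2-SVP to B3LYP-D3(BJ)/6-31G(d)//B3LYP-D3(BJ)/def2-SVP the barrier, counted from the separated molecules, falls by 2.2 kcal/mol; both barriers are in electronic energy in the gas phase.

On to the next name: from B3LYP-D3(BJ)/def2-SVP to PBE0-D3(BJ)/def2-TZVP//B3LYP-D3(BJ)/def2-SVP the barrier, counted from the separated molecules, moves by 0.2 kcal/mol: the two values count as about the same; both barriers are in electronic energy in the gas phase.

I keep going: from B3LYP-D3(BJ)/def2-SVP to M06-2X/def2-TZVP//B3LYP-D3(BJ)/def2-SVP the barrier, counted from the separated molecules, rises by 5.2 kcal/mol; both barriers are in electronic energy in the gas phase.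

Then this one: from B3LYP-D3(BJ)/def2-SVP to ωB97X-D/6-311+G(d,p)//B3LYP-D3(BJ)/def2-SVP the barrier, counted from the separated molecules, rises by 4.0 kcal/mol; both barriers are in electronic energy in the gas phase.

One remains: from B3LYP-D3(BJ)/def2-SVP to ωB97M-V/def2-TZVP//B3LYP-D3(BJ)/def2-SVP the barrier, counted from the separated molecules, rises by 4.8 kcal/mol; both barriers are in electronic energy in the gas phase.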